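What does it take for the isocyanide in `O=C(c1cc[c:7]([N+:4]#[C-:3])cc1)C(F)(F)F>>O=C(c1cc[c:7]([C:3]#[N:4])cc1)C(F)(F)F` to become the nitrile, and how high is the barrier on the way?

Start with the bonds: C7-C3 forms and C7-N4 breaks, and those are the two changes this step has to make. Take it slowly, one side of the arrow at a time. On the left, C7 is a carbon of the benzene ring, and it is joined to N4. N4 has two neighbours, C7 and C3, while C3 is the terminal atom, bound to N4 alone. The drawing puts a triple bond between N4 and C3, a formal plus charge on N4 and a formal minus charge on C3.

Now read the right side. C7 is joined to C3, N4 is the terminal atom, and a triple bond still joins C3 and N4. Neither of those two atoms carries a formal charge there. So the two-atom unit stays attached to the same ring carbon, and it is attached through its other end.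

Nothing else on the drawing changes. The six-membered ring stands on both sides, and the carbon opposite C7 carries the ketone carbonyl with its trifluoromethyl group on both sides. No atom comes in from outside and none leaves: one molecule goes in, and one isomer of it comes out. C7 is the atom common to both changing bonds, so the reacting atoms are three: C7, C3 and N4.

How high is the saddle point between these two ends?

No structure was relaxed in a solvent: each number there rests on single points at the gas-phase geometries and is set against the gas phase; energies are electronic, at B3LYP-D3(BJ)/def2-SVP, the barrier counted from the minimum at the reactant end of the path; 0.5 kcal/mol or less counts as about the same. The calculation finds a barrier of 42.6 kcal/mol in the gas phase. Acetonitrile raises the barrier by 0.7 kcal/mol in the conductor-like model and lowers it by 0.2 kcal/mol in SMD: the second counts as about the same as in the gas phase. Toluene raises the barrier by 0.4 kcal/mol in the conductor-like model and lowers it by 0.2 kcal/mol in SMD: both count as about the same as in the gas phase. Between the two solvents in the conductor-like model the barrier differs by 0.3 kcal/mol, which counts as about the same. By charge is meant the IAO charge. The labelled atoms are C7, the ring carbon that bears the isocyano group, and N4 and C3, the nitrogen and the terminal carbon of that group as drawn on the left; at them C7-C3 forms and C7-N4 breaks. At the transition state the labelled atoms bear about as much charge, signs aside, as at the reactant end of the path: within 0.10 e. Of every 100 of the 8,461 steps computed alike whose labelled atoms bear about as much charge, signs aside, at the transition state, within 0.10 e, acetonitrile in the conductor-like model lowers the barrier in 54, leaves it about the same in 33 and raises it in 13: this step is one of the 13 with the higher barrier; in SMD acetonitrile leaves this step's barrier about the same.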